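On seeing the two structures, the forecaster pictured a ring of four atoms at the transition state. The drawn reaction, `C[C:1](=O)[OH:8].[H]/[N:9]=[C:2](/C)N>>C[C:1](=O)[NH:9][C@:2](C)(N)[OH:8]`, says which bonds have to change. C1-N9 forms, O8-C2 forms and C1-O8 breaks. The hydroxyl group keeps its hydrogen while it moves from one carbon to the other. To fix the names, partner A is `C[C:1](=O)[OH:8]`, which bears C1 and O8, and partner B is `[H]/[N:9]=[C:2](/C)N`, which bears C2 and N9.

The forecaster reasoned that such a four-atom shift should be costly. It argued that the migrating oxygen would be partly off C1 while only partly attached to C2. The forecaster held that the imine nitrogen would be a fair nucleophile, and that the amino group on C2 should help to carry positive character there. It thought that the hydroxyl group would be a reluctant leaving group, since nothing was expected to assist it with a proton. From this the forecaster expected a costly climb out of the complex of the two molecules.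

On the geometry, the forecaster reasoned that attack of the nitrogen on the carbonyl carbon should be the easier motion. The new bond to nitrogen was therefore expected to look like a stretched single bond at the saddle point. The bond from the carbonyl carbon to the hydroxyl oxygen was expected to be elongated but still in place. The forecaster concluded that a mix of advanced bond making and partial bond breaking should put the transition state in the middle of the path.

Now the calculation, starting with the geometry. The saddle point shows 1.55 Å for C1-N9 and 2.09 Å for O8-C2 and 1.83 Å for C1-O8 at the transition state. For scale, the path starts with a C1-O8 distance of 1.35 Å at the reactant end of the path, and it ends with a C1-N9 distance of 1.35 Å at the product end of the path and an O8-C2 distance of 1.40 Å. The oxygen sits between its two carbons, and C1-O8 at the transition state, 1.83 Å, is shorter than O8-C2, 2.09 Å.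

How far has each bond gone? A word on the measures is needed here: by bond order is meant the Wiberg bond order in the IAO basis, by charge the IAO charge, at B3LYP-D3(BJ)/def2-SVP. By that count, C1-N9 has made 62% of its change in bond order at the transition state, and C1-O8 has made 59% of its change in bond order. For the third bond, O8-C2 has made 25% of its change in bond order. The calculation adds that C1-N9 is further along than O8-C2 at the transition state and that along the path the bonds change in one stage. The fourth side of the ring keeps a C2-N9 bond order of 1.26 at the transition state. The migrating oxygen is found as O8 with a charge of -0.47 e at the reactant end of the path and as O8 with a charge of -0.72 e at the transition state.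

What does the passage cost? First the convention: the level is ωB97M-V/def2-TZVP//B3LYP-D3(BJ)/def2-SVP in the gas phase and the energies are given in electronic energy, unless something else is named; a barrier is counted from the complex of the two partners. The calculation gives a 44.3 kcal/mol barrier in electronic energy above the complex of the two partners at ωB97M-V/def2-TZVP//B3LYP-D3(BJ)/def2-SVP in the gas phase. Across the whole step it gives a reaction energy of -9.3 kcal/mol in electronic energy between the minima at the two ends of the path at ωB97M-V/def2-TZVP//B3LYP-D3(BJ)/def2-SVP in the gas phase. Where is the cost spent? Counted from the free molecules, the 66.6 kcal/mol of electronic energy to distort partner A, the 9.5 kcal/mol of electronic energy to distort partner B and the electronic interaction energy of -40.0 kcal/mol between them add up to the barrier of 36.1 kcal/mol in electronic energy above the separated molecules at B3LYP-D3(BJ)/def2-SVP in the gas phase.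

That leaves the four guesses. On the height of the climb, the blind forecast of 45.0 kcal/mol for the barrier in electronic energy above the complex of the two partners at ωB97M-V/def2-TZVP//B3LYP-D3(BJ)/def2-SVP in the gas phase came out 0.7 kcal/mol too high, which counts as a hit. On the new bond to nitrogen, the blind forecast of 1.60 Å for C1-N9 at the transition state came out 0.05 Å too long, which counts as a hit. On the bond that gives way, the forecast of 1.90 Å for C1-O8 came out 0.07 Å too long, which counts as a hit. On the place of the saddle point along the path, the blind forecast that the transition state would be central holds: the saddle point is central.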